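The reactant `N#C[C:2]1=[C:8](c2ccccc2Cl)[C@@H:1]2[CH:4]=[CH:9][C@H:7]1O2` carries a cyano group on C2 and an ortho-chlorophenyl group on C8, and a double bond joins these two carbons. Next to them stand C7, bonded to C2, and C1, bonded to C8; each of these two carbons bears one hydrogen and a bond to the same oxygen. As drawn, the step reads `N#C[C:2]1=[C:8](c2ccccc2Cl)[C@H:1]2O[C@@H:7]1[CH:9]=[CH:4]2>>N#C[C:2]#[C:8]c1ccccc1Cl.o1[cH:1][cH:4][cH:9][cH:7]1`. As drawn, from left to right, this step is a retro-Diels-Alder loss of an alkyne from a 7-oxanorbornadiene to a furan.

The reactant is a bicycle with C1 and C7 as its bridgeheads. Three bridges link them: the oxygen alone, the two-carbon unit of C8 and C2, and the two-carbon unit of C4 and C9. The C8 and C2 bridge holds both substituents. The C4 and C9 bridge has one hydrogen on each carbon and a double bond of its own. Around the outside runs a six-membered ring of carbon atoms, C1, C8, C2, C7, C9 and C4, and the oxygen divides it into two five-membered rings.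

Two bonds break, C1-C8 and C7-C2, and these are the two single bonds that tie the substituted bridge to the bridgeheads. Both carbon-oxygen bonds remain. In the alkyne, C2-C8 rises to a triple bond, with C2 now bearing the cyano group and C8 the ortho-chlorophenyl group, and no ring remains around it. In the furan, C1-C4 and C9-C7 each rise to a double bond and C4-C9 drops to a single bond, while C1 and C7 keep their hydrogens and their bonds to the oxygen.

B3LYP-D3(BJ)/def2-SVP, gas phase, for energies, geometries and harmonic frequencies alike; in this class one molecule passes through the saddle point, and both barriers count from the reactant at its lowest located minimum. Added here is the change in zero-point energy, the energy that a molecule's vibrations keep even at absolute zero. This reaction's barrier: 32.6 kcal/mol in electronic energy, 30.2 kcal/mol with zero-point energy; the correction is -2.4 kcal/mol. In the 196 reactions counted for this class the median correction is -2.9 kcal/mol, four in five from -3.4 kcal/mol to -2.3 kcal/mol. A margin of 0.6 kcal/mol around the electronic barrier less 2.9 kcal/mol took in at least four in five of these reactions: keep it for a further reaction. What the median correction gives here, 29.7 kcal/mol, misses the computed 30.2 kcal/mol by 0.5 kcal/mol: inside the margin.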